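`CC1O[C:1](C)(C)[C:9]1(O)[OH:2]`

Which of C1-H2, O2-H2 and C1-C9 are made and which are broken in the step `CC1O[C:1](C)(C)[C:9]1(O)[OH:2]>>CC(O[CH:1](C)C)[C:9](O)=[O:2]`? Its class: steps of two public data sets, computed anew, in which bonds between the same elements form, break and change their order in the same pattern. C1-H2 is the one bond that forms, while O2-H2 and C1-C9 break. In the same step C9-O2 rises to a double bond.

What is the reactant? It is a four-membered ring of three carbons and one oxygen. The ring oxygen joins C1 to a ring carbon that bears a methyl group and a hydrogen. That ring carbon is bonded to C9, and C9 closes the ring through its bond to C1.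

What stands on the reacting atoms? C1 bears two methyl groups beside the ring oxygen and C9, and it has no hydrogen as drawn. C9 bears two hydroxyl groups beside its two ring bonds. O2 is the oxygen of one of those hydroxyl groups, and H2 is its hydrogen. The other hydroxyl group stays on C9 with none of its bonds on the list of changes.

How are the four reacting atoms linked? O2 and C1 are both bonded to C9, and H2 is bonded to O2. At the saddle point these reacting atoms, C1, C9, O2 and H2, form a ring of four atoms.

What is new in the product? C1-C9 is a ring bond, so its loss opens the drawn ring, and the product is an open chain. C1 now bears the former H2 and belongs to an isopropyl group on the ether oxygen. C9 is now the carbon of a carboxylic acid, with O2 as its doubly bonded oxygen.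

Counted from the minimum at the reactant end of the path: electronic energies, gas phase, geometries from B3LYP-D3(BJ)/def2-SVP throughout. -0.3 kcal/mol: by so much this step's barrier moves from M06-2X/def2-TZVP, 68.0 kcal/mol, to ωB97M-V/def2-TZVP, 67.7 kcal/mol. That move has a median of -0.3 kcal/mol in its class (194 steps computed alike) and runs from -1.2 kcal/mol to 0.0 kcal/mol in eight of ten: this step lies inside that span. The class's median move, -0.3 kcal/mol, is small: what counts on a next step of this class computed alike is the allowance: the barrier at M06-2X/def2-TZVP with the median added came within 0.9 kcal/mol of the barrier at ωB97M-V/def2-TZVP in eight of ten or more of these steps. On this step itself 68.0 kcal/mol with the median added gives 67.7 kcal/mol, 0.0 kcal/mol from the 67.7 kcal/mol at ωB97M-V/def2-TZVP: within that allowance; taken as it is, the barrier at M06-2X/def2-TZVP misses that at ωB97M-V/def2-TZVP by 0.3 kcal/mol; this step is itself among the 194 steps counted.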